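The acetyl member: `CC(=O)[N-:5]/[N+:9](C)=[N:7]/C.c1cc([C:4]#[CH:3])co1>>CC(=O)[N:5]1[N:9](C)[N:7](C)[CH:3]=[C:4]1c1ccoc1`

The methoxycarbonyl member: `COC(=O)[N-:5]/[N+:9](C)=[N:7]/C.c1cc([C:4]#[CH:3])co1>>COC(=O)[N:5]1[N:9](C)[N:7](C)[CH:3]=[C:4]1c1ccoc1`

As drawn, from left to right, either reaction is a 1,3-dipolar cycloaddition of an azimine to an alkyne.

Same in both reactions: the alkyne partner is a furan ring carrying an ethynyl group, with C4 bonded to the ring and C3 bearing the terminal hydrogen. Same too is the frame of the azimine, a chain of three nitrogens in the order N7, N9, N5. N7 and N9 each carry a methyl group and are joined by a double bond. N9 has the formal plus charge and N5 the formal minus charge.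

The bond changes are also shared. The two ends of the nitrogen chain bond to the two alkyne carbons: N7-C3 forms and N5-C4 forms. No bond breaks as drawn. N7-N9 drops to a single bond, and C3-C4 goes from a triple to a double bond.

The one group changed is the group on N5: an acetyl group in the acetyl member, a methoxycarbonyl group in the methoxycarbonyl member. Each is attached through its carbonyl carbon, directly on an atom that gains a bond. That carbonyl carbon carries a methyl group in the acetyl member and a methoxy group in the methoxycarbonyl member.

The products are uncharged five-membered rings made of N5, N9, N7, C3 and C4, with the furan ring on C4 and each member's group on N5.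

Two barriers that lie 1.0 kcal/mol or less apart count as too close to call; both media are asked on one set of geometries, optimised in the gas phase; the two barriers have one kind of zero: the separated molecules; electronic energy and the level B3LYP-D3(BJ)/def2-SVP hold for every barrier here.

In the gas phase the barrier is 7.6 kcal/mol for the acetyl member and 5.3 kcal/mol for the methoxycarbonyl member, a gap of 2.3 kcal/mol with the methoxycarbonyl member as the lower.

In a conductor-like polarizable continuum model of toluene the calculation gives 9.6 kcal/mol for the acetyl member and 7.9 kcal/mol for the methoxycarbonyl member; the methoxycarbonyl member's is the lower by 1.7 kcal/mol.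

From the gas phase to the conductor-like model of toluene the acetyl member's barrier moves by +2.0 kcal/mol and the methoxycarbonyl member's by +2.6 kcal/mol; the gap, the methoxycarbonyl member's barrier less the acetyl member's, goes from -2.3 kcal/mol to -1.7 kcal/mol: a move of 0.6 kcal/mol.

Over 532 counted pairs, made of 359 reactions of this class, a single barrier moves by a median of 2.0 kcal/mol, the gap of a pair by a median of 0.6 kcal/mol, signs left aside; eight of ten gaps keep within 1.2 kcal/mol; among the 355 pairs with a called gap in the gas phase the order is the same in the conductor-like model of toluene for 325, the other way round for 2 and too close to call for 28; the count holds this pair too.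

When a further pair of the class is taken up, the gap in the conductor-like model of toluene is usually found within 1.2 kcal/mol of the gap in the gas phase; the barriers themselves move at least twice as far: 2.0 kcal/mol in the median against 0.6 kcal/mol; the 1.2 kcal/mol comes from the spread of the gaps' moves and holds nothing of the error of the continuum model.

This pair's own move of the gap, 0.6 kcal/mol, lies within the 1.2 kcal/mol of eight in ten; and the order stands: the lower barrier is the methoxycarbonyl member's in the gas phase and in the conductor-like model of toluene.

How often such an estimate holds was counted on some computed cases of the class; for further cases it may hold less often.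

On the same geometries the more reliable ωB97M-V/def2-TZVP gives gas-phase barriers of 15.7 kcal/mol for the acetyl member and 11.1 kcal/mol for the methoxycarbonyl member.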